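Notes to self on the methyl shift in `C[C:2]1=[CH:9][C:1]1(N)[CH3:5]`, giving `C[C:2]1=[C:1](N)[CH:9]1[CH3:5]`. What sits where, read off the drawing: the ring has three carbons, C1, C2 and C9. In the reactant C1 is the saturated ring carbon and bears both the amino group and the methyl carbon C5. C2 bears a methyl group and is doubly bonded to C9, which bears a hydrogen. In the product the amino group stands on C1 as it did, but C1 is now doubly bonded to C2, and C5 is attached to C9, which has become the saturated ring carbon.

Bookkeeping of the bonds. C5-C1 breaks. C9-C5 forms. C9-C2 drops to a single bond, and C1-C2 rises to a double bond. The reacting atoms C1, C5 and C9 make a ring of three atoms at the transition state.

What would one guess from the structures alone? The forecaster pictured the methyl carbon bridging the two ring carbons with both partial bonds long. The forecaster reasoned that the methyl group takes its bonding pair along, so that electron deficiency should build up at C1. It reasoned that the amino group on that very carbon would feed its lone pair into the vacancy, and that the methyl group on C2 would help weakly. The forecaster concluded that this donation should bring the barrier down from what would otherwise be a very demanding process. It also thought that the same donation would make the breaking bond stretch only partly, so that the breaking bond should be somewhat shorter than the forming one. Counted in bond order, the forecaster expected the breaking bond to be the further advanced of the two.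

Now the geometry of the saddle point. The calculation gives lengths of 2.40 Å for C5-C1 and 2.48 Å for C9-C5 at the transition state. On the breaking bond: the forecast of 1.95 Å for C5-C1 came out 0.45 Å too short. On the forming bond: the forecast of 2.10 Å for C9-C5 came out 0.38 Å too short.

How far has each bond changed there? A convention comes in here: bond orders are Wiberg bond orders in the IAO basis and charges are IAO charges, at B3LYP-D3(BJ)/def2-SVP on the data set's geometries. The calculation gives a bond order of 0.20 for C5-C1 at the transition state and a bond order of 0.15 for C9-C5. As shares of the change between the two sides: C5-C1 has made 81% of its change in bond order, and C9-C5 has made 14% of its change in bond order. On the two changing bonds: the blind forecast that C5-C1 would be further along than C9-C5 at the transition state holds: at the transition state, C9-C5 is less advanced than C5-C1. For the ring bonds the calculation gives a bond order of 1.32 for C9-C2 at the transition state and a bond order of 1.06 for C1-C2. Where does the charge sit on the three reacting atoms? The calculation puts -0.72 e on C5, 0.23 e on C1 and -0.04 e on C9. Averaged over the pair: on average the two forming and breaking bonds stand at 47% of their change in bond order, and the saddle point is central.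

Energies next, with their convention: barriers are counted from the reactant as the data set optimised it on its own; unless something else is named they are given in electronic energy, in the gas phase, at B3LYP-D3/TZVP. The energies are the RGD1 data set's own, at B3LYP-D3/TZVP; the set assigned the saddle point to this reaction with a trained classifier and reports no path followed from it at a DFT level; bond orders and charges are ours, at B3LYP-D3(BJ)/def2-SVP on the data set's geometries. The data set lists this step in the opposite direction: the side told here as the reactant is the one that it lists as the product, and the barrier told here is counted from the data set's own energies of the saddle point and of that side.

How high is the climb? The calculation gives a barrier of 72.4 kcal/mol in electronic energy at B3LYP-D3/TZVP in the gas phase (above the reactant as the data set optimised it on its own). On the barrier: the blind forecast of 32.0 kcal/mol for the barrier in electronic energy at B3LYP-D3/TZVP in the gas phase (above the reactant as the data set optimised it on its own) came out 40.4 kcal/mol too low. For the two sides against each other the calculation gives a reaction energy of -4.9 kcal/mol in electronic energy at B3LYP-D3/TZVP in the gas phase (between the molecules of the two sides, each as the data set optimised it on its own). For the way back the calculation gives a reverse barrier in electronic energy at B3LYP-D3/TZVP in the gas phase (above the product as the data set optimised it on its own) that comes to 77.3 kcal/mol.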